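Start with what sits on the reacting atoms in `CO[B:1](OC)[CH2:3]/[CH:9]=[CH:7]/Cl.FC[CH:2]=[O:8]>>CO[B:1](OC)[O:8][C@@H:2](CF)[C@@H:7](Cl)[CH:9]=[CH2:3]`. Boron B1 carries two methoxy groups and the methylene carbon C3. C3 is bonded to C9, and C9 is double-bonded to C7, which carries a chlorine and a hydrogen. That makes a three-carbon chain, C3, C9 and C7, with boron at one end and chlorine at the other. The second partner is a small aldehyde: C2 is the carbonyl carbon, double-bonded to O8, and it carries a hydrogen and a fluoromethyl group.

Now compare the two sides. Boron has three bonds in the reactant and three in the product, but one partner on it has changed: C3-B1 breaks and B1-O8 forms. The aldehyde carbon is joined to the chlorine-bearing end of the chain, where the new carbon-carbon bond C7-C2 forms. O8-C2 drops to a single bond. In the same step C9-C3 rises to a double bond and C7-C9 drops to a single bond, so the chain ends as a vinyl group on C7. The product has two neighbouring stereocentres, C7 and C2, each with its configuration drawn. C7 holds the chlorine, a hydrogen and the vinyl group, and C2 holds the fluoromethyl group, a hydrogen and the oxygen that now leads to boron.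

Walk round the atoms: B1 to O8, O8 to C2, C2 to C7, C7 to C9, C9 to C3, and C3 back to B1. At the saddle point these reacting atoms form a ring of six atoms, in a boat shape.

Each number in a solvent rests on single points at the gas-phase geometries, in electronic energy at B3LYP-D3(BJ)/def2-SVP, and is set against the gas phase; the barrier is counted from the complex of the two partners; up to 0.5 kcal/mol counts as about the same. For this saddle point the calculation gives a barrier of 13.9 kcal/mol in the gas phase. In the conductor-like model acetonitrile lowers the barrier by 0.4 kcal/mol and toluene lowers it by 0.2 kcal/mol: both count as about the same as in the gas phase. In SMD acetonitrile lowers the barrier by 0.2 kcal/mol and toluene raises it by 0.3 kcal/mol: both count as about the same as in the gas phase. Which of the two continuum models is used, the conductor-like one or SMD, moves the barrier by no more than 0.5 kcal/mol for either solvent. The chlorine stays on C7 and the fluorine stays on the carbon next to C2 from reactant to product. The charges are IAO charges. The labelled atoms as drawn are boron B1, the carbons C3, C9, C7 and C2, and oxygen O8; at them C7-C2 and B1-O8 form, C3-B1 breaks, C9-C3 rises to a double bond, and C7-C9 and O8-C2 drop to single bonds. The labelled atoms bear 0.20 e less charge, whatever its sign, at the transition state than at the reactant end of the path. Take 100 steps computed alike whose labelled atoms bear over 0.10 e less charge, signs aside, at the transition state: acetonitrile in the conductor-like model lowers the barrier in 31 of them, leaves it about the same in 37 and raises it in 32; this step is among the 37 with about the same barrier; in SMD acetonitrile leaves this step's barrier about the same.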